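How far have the two new ring bonds come by the time this step reaches its transition state? The step is drawn as `CCC[C:3]#[N+:2][N-:9]C.COC(=O)[C:1]#[N:5]>>CCC[c:3]1[n:2][n:9](C)[c:1](C(=O)OC)[n:5]1`. As drawn, from left to right, this step is a 1,3-dipolar cycloaddition of a nitrile imine to a cyano group. Partner A is `CCC[C:3]#[N+:2][N-:9]C`, which bears N2, C3 and N9, and partner B is `COC(=O)[C:1]#[N:5]`, which bears C1 and N5.

The structures settle what must happen. C3 carries the propyl chain, N9 the methyl group and C1 the ester group. C3-N5 forms and N9-C1 forms. The product is a five-membered ring. C3-N2 and N5-C1 are drawn as triple bonds in the partners, and both end up inside that ring. Three matters stay open. Which partner gives electrons to the other? Do the two new bonds advance evenly? And how much of the drawn triple bonds is left at the saddle point?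

The frontier orbitals bear on the direction of electron flow: the gap from the HOMO of partner B to the LUMO of partner A at B3LYP-D3(BJ)/def2-SVP, 8.7 eV, is larger than the gap from the HOMO of partner A to the LUMO of partner B at B3LYP-D3(BJ)/def2-SVP, 3.6 eV. The bond orders are of Wiberg's kind, in the IAO basis and the charges are IAO charges, at B3LYP-D3(BJ)/def2-SVP. Counting charge on each partner, partner A has given up 0.17 e of charge at the transition state, and partner B has taken up 0.17 e of charge at the transition state.

Turning to geometry, the optimised structure has lengths of 2.17 Å for C3-N5 and 2.23 Å for N9-C1 at the transition state. The ring of the product has a C3-N5 distance of 1.36 Å at the product end of the path and an N9-C1 distance of 1.36 Å. The same two bonds carry a bond order of 0.25 for C3-N5 at the transition state and a bond order of 0.23 for N9-C1. C3-N5 stands at 19% of its change in bond order, and N9-C1 stands at 18% of its change in bond order. C3-N5 and N9-C1 are about equally far along at the transition state. The bonds drawn as triple carry a bond order of 2.13 for C3-N2 at the transition state and a bond order of 2.59 for N5-C1. This is an early transition state, and the path has a single stage.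

How high is the climb to this point, and where does the step end? What follows is free energy (harmonic, 1 M) at ωB97M-V/def2-TZVP on geometries from B3LYP-D3(BJ)/def2-SVP in the gas phase, with each barrier counted from the complex of the two partners, wherever nothing else is named. In the calculation, the climb comes out as a 9.7 kcal/mol barrier at ωB97M-V/def2-TZVP//B3LYP-D3(BJ)/def2-SVP in the gas phase, in free energy (harmonic, 1 M), above the complex of the two partners. The path then closes with a -80.3 kcal/mol reaction energy at ωB97M-V/def2-TZVP//B3LYP-D3(BJ)/def2-SVP in the gas phase, in free energy (harmonic, 1 M), between the minima at the two ends of the path.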